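Let us write down what has to change. On one side of the board we have `Br[C:8]#[N+:4][O-:1]`, a chain of three atoms, O1, N4 and C8, with bromine on C8. On the other side we have `c1cc([C:5]2=[CH:2]CCC2)ccn1`, a five-membered carbon ring with a double bond between C5 and C2. C5 carries the pyridine ring, and C2 carries a hydrogen. C5-C2 has to drop to a single bond, and two new bonds have to form, one at C8 and one at O1. C8-N4 is drawn as a triple bond in the starting molecule and as a double bond in either product.

Now look at the ends. The chain offers C8 and O1, the double bond offers C5 and C2, and there are two ways of pairing them, so we have a fork. One pairing joins C8 to C5 and O1 to C2. That is path 2, `Br[C:8]#[N+:4][O-:1].c1cc([C:5]2=[CH:2]CCC2)ccn1>>Br[C:8]1=[N:4][O:1][C@@H:2]2CCC[C@:5]12c1ccncc1`, in which C8-C5 forms and O1-C2 forms. In its product, C5 holds C8, C2, the pyridine ring and a methylene of the old ring. Now swap the partners. That is path 1, `Br[C:8]#[N+:4][O-:1].c1cc([C:5]2=[CH:2]CCC2)ccn1>>Br[C:8]1=[N:4][O:1][C@:5]2(c3ccncc3)CCC[C@H:2]12`, in which C8-C2 forms and O1-C5 forms. In its product, C5 holds O1, C2, the pyridine ring and that same methylene, and C2 is bonded to C8. On both paths the reacting atoms form a ring of five atoms at the transition state.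

We have three things to ask. How far have the new bonds come at each saddle point? How high is each barrier? Does swapping the partners separate the two barriers at all?

We need one convention before we read the saddle points: the charges are IAO charges and the bond orders are of Wiberg's kind, in the IAO basis, at B3LYP-D3(BJ)/def2-SVP. Take path 2 and its pair of new bonds: C8-C5 has made 24% of its change in bond order at the transition state of path 2, and O1-C2 has made 23% of its change in bond order. Then we turn to path 1 and its own pair: C8-C2 has made 26% of its change in bond order at the transition state of path 1, and O1-C5 has made 15% of its change in bond order. Putting the two paths on the board, the transition state is early in both paths.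

Now the energies. What follows is electronic energy at ωB97M-V/def2-TZVP on geometries from B3LYP-D3(BJ)/def2-SVP in the gas phase, with each barrier counted from the separated molecules, wherever nothing else is named. We write the two barriers next to each other: the barrier in electronic energy above the separated molecules at ωB97M-V/def2-TZVP//B3LYP-D3(BJ)/def2-SVP in the gas phase on path 1, 8.0 kcal/mol, and that on path 2, 8.1 kcal/mol, are about the same. We put the gap beside them: the barrier in electronic energy above the separated molecules at ωB97M-V/def2-TZVP//B3LYP-D3(BJ)/def2-SVP in the gas phase of path 2 and that of path 1 lie 0.1 kcal/mol apart, which counts as about the same. For the verdict on the fork, path 1 and path 2 lie too close to name a winner.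

What do the two saddle points look like in their charges? For the two ends of the three-atom chain, the two paths are about the same in the charge on C8 and the charge on O1, all at the transition state. That leaves the two carbons of the old double bond, which have swapped partners between the paths. On path 1, where C2 meets C8 and C5 meets O1, the calculation has C2 with a charge of -0.14 e at the transition state of path 1 and C5 with a charge of 0.03 e. On path 2, where C2 meets O1 and C5 meets C8, it has C2 with a charge of -0.08 e at the transition state of path 2 and C5 with a charge of -0.02 e.

And the two products? The reaction energy in electronic energy between the separate, relaxed molecules of the two sides at ωB97M-V/def2-TZVP//B3LYP-D3(BJ)/def2-SVP in the gas phase on path 2, -58.4 kcal/mol, is higher than that on path 1, -60.3 kcal/mol. We can also read the barriers straight off the optimised structures: the barrier in electronic energy above the separated molecules at B3LYP-D3(BJ)/def2-SVP in the gas phase on path 1, 2.4 kcal/mol, and that on path 2, 3.2 kcal/mol, are about the same.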